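In `CC(C)/[CH:4]=[S+:5]/[O-:1].C[C:7](c1ccco1)=[CH2:3]>>CC(C)[C@@H:4]1[S:5][O:1][C@:7](C)(c2ccco2)[CH2:3]1` the bonds to be made are C4-C3 and O1-C7, while C4-S5 drops to a single bond and C3-C7 drops to a single bond. The step drawn here, read from left to right, is a 1,3-dipolar cycloaddition of a sulfine (a thiocarbonyl oxide) to an alkene. The sulfine is a chain of three reacting atoms: C4, S5 and O1. C4 carries an isopropyl group and one hydrogen and is joined to S5 by the double bond. S5 carries the formal positive charge. O1 is bonded to S5 alone and carries the formal negative charge. The alkene has a methylene end, C3, with two hydrogens, and C3 is doubly bonded to C7. C7 carries a methyl group and a furan ring, attached through the ring carbon next to the furan oxygen. The furan ring, the isopropyl group and the methyl group carry no labels, and they are drawn alike on both sides of the reaction. S5 stays bonded to O1 throughout the drawn change. The new bonds tie the two ends of the sulfine chain, C4 and O1, to the two alkene carbons, C3 and C7, and close a saturated five-membered ring that runs C4, S5, O1, C7, C3. C4 now bears the isopropyl group, one hydrogen, S5 and C3, and C7 bears O1, C3, the methyl group and the furan ring. The product is drawn as a neutral molecule with two stereocentres, C4 and C7, each with a defined configuration. Gas phase, electronic energies, barriers from the complex of the two partners; the geometries come from B3LYP-D3(BJ)/def2-SVP. From the separated molecules this step's barrier at B3LYP-D3(BJ)/def2-SVP reads 1.5 kcal/mol; they first bind to a complex 8.7 kcal/mol below them, and from that complex the barriers here are counted. The depth of the complex is no sharp number here: in a double-zeta basis close partners borrow each other's basis functions, and that lowers both the complex and the transition state by a few kcal/mol against the separated molecules. Between B3LYP-D3(BJ)/def2-SVP and ωB97M-V/def2-TZVP this step's barrier moves by +7.9 kcal/mol: from 10.2 kcal/mol to 18.1 kcal/mol. The class's own record, 450 steps computed alike: a median move of +8.0 kcal/mol, eight of ten from +7.0 kcal/mol to +8.9 kcal/mol: this step lies inside that span. Add the class's median to a barrier at B3LYP-D3(BJ)/def2-SVP: in eight of ten or more of these steps the sum lay within 1.0 kcal/mol of the barrier at ωB97M-V/def2-TZVP; on a next step of the class allow for as much. For this step too the sum came within the allowance: 18.2 kcal/mol, 0.1 kcal/mol from its barrier at ωB97M-V/def2-TZVP; with nothing added the two barriers lie 7.9 kcal/mol apart; this step is itself among the 450 steps counted.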